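`C[CH:3]([O:4][NH:5]O)[CH3:9]`

Three bonds are on the board today, C9-H5, C3-C9 and N5-H5, and we draw the reaction that holds them as `C[CH:3]([O:4][NH:5]O)[CH3:9]>>C[CH-:3]/[O+:4]=[N:5]\O.[CH4:9]`. On the left stands `C[CH:3]([CH3:9])[O:4][NH:5]O`. C3 carries a hydrogen, two methyl groups, one of which is C9, and O4; O4 links C3 to N5; N5 carries H5 and a hydroxy group. On the right stand `C[CH-:3]/[O+:4]=[N:5]\O` and `[CH4:9]`. Reading across, C9-H5 forms, C3-C9 breaks and N5-H5 breaks. H5 has to leave N5 and C9 has to leave C3, and the two of them meet as the second molecule on the right. Everything else we can see in the drawing stays attached: C3 keeps its hydrogen and its other methyl group, N5 keeps its hydroxy group, and O4 stays bonded to both C3 and N5. The formal charges on the right sit on C3, negative, and on O4, positive, and O4 is drawn with a double bond to N5. So we have one hydrogen and one methyl carbon on the move, and what we want to know is where along the way the top lies and how the three bonds share out the work.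

Two conventions go up in the corner of the board. By bond order is meant the Wiberg bond order in the IAO basis, by charge the IAO charge. Unless something else is named, an energy here is an electronic energy at B3LYP-D3(BJ)/def2-SVP in the gas phase, and a barrier is counted from the minimum at the reactant end of the path.

We walk the path from the reactant end and keep our eyes on H5 and its two bonds, N5-H5 and C9-H5, with C3-C9 beside them. 1% into the stretch of the path in which the bonds change, the electronic energy at B3LYP-D3(BJ)/def2-SVP in the gas phase stands at 28.0 kcal/mol above the minimum at the reactant end of the path; C9-H5 is 2.00 Å long (bond order 0.03), C3-C9 is 1.88 Å long (0.92), N5-H5 is 1.01 Å long (0.87).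

Where does the transition state lie? The transition state lies at 54% of the stretch of the path in which the bonds change, and judged by how far the bond changes have come, the transition state is central. And how high is it? The calculation gives a barrier in electronic energy above the minimum at the reactant end of the path at B3LYP-D3(BJ)/def2-SVP in the gas phase that comes to 73.9 kcal/mol. Right beside it stands a barrier in electronic energy above the minimum at the reactant end of the path at ωB97M-V/def2-TZVP//B3LYP-D3(BJ)/def2-SVP in the gas phase that comes to 79.2 kcal/mol.

And do the bonds change together or one after the other? C3-C9 reaches half of its change at 49% of the stretch of the path in which the bonds change, C9-H5 reaches half of its change at 53% of that stretch, and N5-H5 reaches half of its change at 53% of that stretch. At the transition state, N5-H5 and C9-H5 are about equally far along. How many stages does the path have? The path has a single stage.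

Past the top we look again at H5 and at C3-C9. 75% into the stretch of the path in which the bonds change, the electronic energy at B3LYP-D3(BJ)/def2-SVP in the gas phase stands at 65.5 kcal/mol above the minimum at the reactant end of the path; C9-H5 is 1.11 Å long (bond order 0.83), C3-C9 is 2.44 Å long (0.11), N5-H5 is 1.70 Å long (0.13). At 75% of that stretch the path is not yet at its end: the energy there lies 23.5 kcal/mol above the minimum at the product end of the path. In the calculation, the step carries a 42.0 kcal/mol reaction energy in electronic energy between the minima at the two ends of the path at B3LYP-D3(BJ)/def2-SVP in the gas phase. On the same geometries the more reliable ωB97M-V/def2-TZVP gives this step a reaction energy of +51.1 kcal/mol.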